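The reactant `C[CH:7]1[C:5](N)=[C:1]1[NH2:2]` is a three-membered carbon ring. C7 is its saturated member and carries a methyl group and one hydrogen. C5 and C1 share the ring double bond, and each of them bears an amino group; the nitrogen on C1 is N2. In the product `C/[CH:7]=[C:5](/N)[C-:1]=[NH2+:2]` the ring is gone. C7-C1 breaks, so C1 keeps only two neighbours, C5 and N2. As drawn, C7-C5 rises to a double bond, C5-C1 drops to a single bond, and C1-N2 rises to a double bond, with a formal negative charge on C1 and a formal positive charge on N2. The whole change reads `C[CH:7]1[C:5](N)=[C:1]1[NH2:2]>>C/[CH:7]=[C:5](/N)[C-:1]=[NH2+:2]`, and the reacting carbon atoms at the saddle point form a ring of three atoms.

From the structures alone, one would expect the opening of the small ring to cost much less than the plain cleavage of a single bond. The forecaster reasoned that the lone pair of N2 would feed into the site left open at C1. It reasoned that this support should cancel much of the usual price of such an opening. The forecaster thought that the second amino group and the methyl group would help the new double bond. The forecaster assumed a step roughly balanced in energy, so it expected a transition state about midway. It reasoned that cleavage, double-bond shift and the engagement of the nitrogen would advance jointly, so one saddle point without a resting place was expected.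

Two conventions are needed for following the path from the reactant end: energies are given in electronic energy at B3LYP-D3(BJ)/def2-SVP in the gas phase, unless something else is named, and a barrier is counted from the minimum at the reactant end of the path, and by bond order is meant the Wiberg bond order in the IAO basis.

The quantity to watch throughout is the separation of the methyl-bearing carbon from the carbon that holds N2. On the reactant side of the summit, at 26% of the stretch of the path in which the bonds change the electronic energy at B3LYP-D3(BJ)/def2-SVP in the gas phase is 24.2 kcal/mol above the minimum at the reactant end of the path, with C7-C1 at 1.83 Å (bond order 0.69). The next thing to locate is the summit itself: the transition state comes at 35% of the stretch of the path in which the bonds change. The climb comes out as a 26.1 kcal/mol barrier in electronic energy above the minimum at the reactant end of the path at B3LYP-D3(BJ)/def2-SVP in the gas phase. A single-point treatment on the same geometries yields a 29.4 kcal/mol barrier in electronic energy above the minimum at the reactant end of the path at ωB97M-V/def2-TZVP//B3LYP-D3(BJ)/def2-SVP in the gas phase. As to the height, the blind forecast of 22.0 kcal/mol for the barrier in electronic energy above the minimum at the reactant end of the path at B3LYP-D3(BJ)/def2-SVP in the gas phase lies 4.1 kcal/mol under the calculated value.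

Beyond the summit the same pair of atoms remains the thing to look at, now on the way to the open chain. In the product-side part of the path, at 75% of the stretch of the path in which the bonds change the electronic energy at B3LYP-D3(BJ)/def2-SVP in the gas phase is 11.5 kcal/mol above the minimum at the reactant end of the path, with C7-C1 at 2.38 Å (bond order 0.23).

Two questions remain, where the saddle point stands among the bond changes and how these changes are distributed. On the location of the saddle point, the blind forecast that the transition state would be central holds: judged by how far the bond changes have come, the transition state is central. The forecast that the path would run in one stage holds: along the path the bonds change in one stage.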